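Start with what you can read off the drawing: `[C:6](=[NH:5])=[CH2:3].[H]/N=[C:4](/C(N)=N\[H])[NH2:9]>>[H]/N=[C:4](/C(N)=N\[H])[CH2:3]/[C:6](=[N:5]/[H])[NH2:9]`. What sits on the reacting atoms? In `[CH2:3]=[C:6]=[NH:5]`, C6 is the middle carbon of a cumulated chain, with the methylene end C3 on one side and the imine nitrogen N5, which carries a hydrogen, on the other. In `[H]/N=[C:4]([NH2:9])/C(N)=N\[H]`, C4 bears an amino group, whose nitrogen is N9, as well as a doubly bonded nitrogen, and next to C4 stands a further carbon with an amino group and an imine group of its own.

Now compare the two sides. What has to change? C3-C4 forms and C6-N9 forms, C4-N9 breaks, and C3-C6 drops to a single bond. You can see that the amino group has left C4 for C6, and the methylene end has taken its place on C4. So two bonds form and one breaks.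

The saddle point for this change was optimised at B3LYP-D3(BJ)/def2-SVP, and so were the minima on both sides. At that saddle point four of the five labelled atoms form a ring, and C6-N5, which is drawn double on both sides and changes only in its computed order, lies outside it. Two other levels, B3LYP/def2-SVP and ωB97M-V/def2-TZVP, are single points on those geometries.

So what is open? How high does the barrier stand, and how far does it differ from level to level? Energies are given in electronic energy at B3LYP-D3(BJ)/def2-SVP in the gas phase, unless something else is named, and a barrier is counted from the separated molecules.

Begin with the shifts. What does going to B3LYP/def2-SVP do? Set against B3LYP-D3(BJ)/def2-SVP, B3LYP/def2-SVP//B3LYP-D3(BJ)/def2-SVP raises the barrier, counted from the separated molecules, by 7.3 kcal/mol, both in electronic energy in the gas phase. And going to ωB97M-V/def2-TZVP, with its other functional and its other basis set? Set against B3LYP-D3(BJ)/def2-SVP, ωB97M-V/def2-TZVP//B3LYP-D3(BJ)/def2-SVP raises the barrier, counted from the separated molecules, by 4.9 kcal/mol, both in electronic energy in the gas phase.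

What, then, are the barriers themselves? With the saddle point and the minima on both sides kept as optimised at B3LYP-D3(BJ)/def2-SVP, the barrier in electronic energy above the separated molecules in the gas phase comes to 44.7 kcal/mol at B3LYP-D3(BJ)/def2-SVP, 52.0 kcal/mol at B3LYP/def2-SVP and 49.5 kcal/mol at ωB97M-V/def2-TZVP.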